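`CC(C)[C@@H:3]1[C:1](=O)[CH:2]=[C:8]1C(F)(F)F`

Which bonds have to be made and broken between C1, C2, C3 and C8 in `CC(C)[C@@H:3]1[C:1](=O)[CH:2]=[C:8]1C(F)(F)F>>CC(C)/[CH:3]=[C:8](/C(F)(F)F)[CH:2]=[C:1]=O`? The step drawn here, read from left to right, is an electrocyclic ring opening of a cyclobutenone to a vinylketene. What do you have on the left? You have a four-membered ring of C1, C2, C8 and C3. C1 is a ketone carbon, and C2, with one hydrogen, is double-bonded to C8. C8 carries the trifluoromethyl group. C3, the one stereocentre, carries the isopropyl group and a hydrogen, and it is bonded to both C1 and C8. Which bond goes, then? C1-C3 breaks, and no new bond forms between atoms that were apart. What is new on the right? You now have an open chain: C8-C3 rises to a double bond, C2-C8 drops to a single bond, and C1-C2 rises to a double bond. C1, now bonded to C2 and the oxygen alone, is the ketene carbon, and C3 is an alkene carbon. Both barriers are electronic energies in the gas phase, counted from the minimum at the reactant end of the path, on geometries from B3LYP-D3(BJ)/def2-SVP. At B3LYP/def2-SVP this step's barrier is 28.9 kcal/mol, at B3LYP-D3(BJ)/def2-SVP 28.6 kcal/mol: a move by -0.3 kcal/mol. That move has a median of -0.6 kcal/mol in its class (96 steps computed alike) and runs from -1.0 kcal/mol to -0.3 kcal/mol in eight of ten: this step lies at the upper edge of that span. The barrier at B3LYP-D3(BJ)/def2-SVP of a next step computed alike is estimated by its barrier at B3LYP/def2-SVP with the class's median added, give or take 0.4 kcal/mol: it held in eight of ten or more of these steps. If nothing is added, this step's barrier at B3LYP/def2-SVP is 0.3 kcal/mol off the one at B3LYP-D3(BJ)/def2-SVP; adding the median gives 28.3 kcal/mol and leaves 0.3 kcal/mol: within the allowance. This step is itself among the 96 steps counted.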